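Student: How high is the barrier when this chain closes on itself, and how far along are the two new bonds at the saddle point?

Tutor: Let us begin with what the forecaster could see and what it could not. It had the structures, the bonds that change, the level and the medium, and it had no number from the calculation. You can stand in the same place, so here is the step as drawn: `CO/[C:5](=[CH:6]\COC[CH:9]=[CH2:3])[CH:4]=[CH2:7]>>CO[C:5]1=[CH:4][CH2:7][CH2:3][C@@H:9]2COC[C@@H:6]21`.

As drawn, from left to right, this step is an intramolecular Diels-Alder reaction.

Read the drawing slowly. C7, C4, C5 and C6 form a chain of two double bonds joined by a single bond, and the methoxy group stands on C5. C6 is tied to C9 through a methylene, an oxygen and a second methylene, and C9 carries the double bond to the terminal C3. Two bonds form, C6-C9 and C7-C3. C5-C4 rises to a double bond, while C6-C5, C4-C7 and C9-C3 each drop to a single bond. The product holds a six-membered carbon ring fused to a five-membered ring that contains the oxygen.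

Now follow the forecaster, starting with the barrier. The forecaster reasoned that an alkene with no activating group would give the methoxy diene only weak electronic acceleration. It pictured two bonds closing in one concerted cyclic event, and it guessed a barrier from that. The forecaster argued that the tether would do little for the electronic energy. It also reasoned that bringing the short tether into a five-membered ring should add slightly to the cost.

For the lengths, the forecaster expected two effects to point the same way. It reasoned that the methoxy group on C5 would raise the electron density and the orbital coefficient at the neighbouring C6. The short tether was thought to pull C6 and C9 together as well. The forecaster therefore expected C6-C9 to be the shorter bond at the saddle point, with C7-C3 lagging.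

For the look of the transition state, the forecaster reasoned that both bonds would still be beyond their final lengths. It pictured the diene only partly flattened and the alkene carbons starting to pyramidalize. It concluded that the saddle point should sit midway between reactant and product, and it called that central.

Now we open the calculation. The setting, unless another is named: electronic energy, ωB97M-V/def2-TZVP//B3LYP-D3(BJ)/def2-SVP, the gas phase, with a barrier measured from the reactant at its lowest located minimum.

The climb to the saddle point comes out as a barrier of 24.8 kcal/mol in electronic energy above the reactant at its lowest located minimum at ωB97M-V/def2-TZVP//B3LYP-D3(BJ)/def2-SVP in the gas phase. The blind forecast of 25.0 kcal/mol for the barrier in electronic energy above the reactant at its lowest located minimum at ωB97M-V/def2-TZVP//B3LYP-D3(BJ)/def2-SVP in the gas phase turned out 0.2 kcal/mol too high, which counts as a hit. Beyond the saddle point the path runs on to the product, with a -46.0 kcal/mol reaction energy in electronic energy between the reactant and the product, each at its lowest located minimum at ωB97M-V/def2-TZVP//B3LYP-D3(BJ)/def2-SVP in the gas phase.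

Next, look at the geometry. At this saddle point the ring fusion is cis. The bond closest to the tether stands at a C6-C9 distance of 2.30 Å at the transition state. The forecast of 2.15 Å for C6-C9 turned out 0.15 Å too short, which counts as a hit. The other new bond comes in with a C7-C3 distance of 2.26 Å. The forecast of 2.35 Å for C7-C3 turned out 0.09 Å too long, which counts as a hit. Set side by side, C7-C3 at the transition state, 2.26 Å, is shorter than C6-C9, 2.30 Å. For scale, the finished bonds have a C6-C9 distance of 1.54 Å at the product end of the path and a C7-C3 distance of 1.53 Å.

That leaves the question of progress, and lengths alone are a poor ruler for it. The bond orders are of Wiberg's kind, in the IAO basis and the charges are IAO charges, at B3LYP-D3(BJ)/def2-SVP. Around C5, the structure has a bond order of 1.30 for C5-C4 at the transition state and a bond order of 1.43 for C6-C5. The two terminal double bonds of the drawing show a bond order of 1.53 for C4-C7 and a bond order of 1.55 for C9-C3. The atoms at the ends of the C7-C3 bond are worth a glance too. C7 goes with a charge of -0.27 e on C7 at the reactant end of the path and a charge of -0.23 e on C7 at the transition state. C3 goes with a charge of -0.30 e on C3 at the reactant end of the path and a charge of -0.29 e on C3 at the transition state.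

Now the two new bonds themselves, which have a bond order of 0.30 for C6-C9 and a bond order of 0.35 for C7-C3. Put as progress, C6-C9 has covered 30% of the way to its product bond order, and C7-C3 has covered 35% of the way to its product bond order. At the transition state, C7-C3 and C6-C9 are about equally far along. Along the path the bonds change in one stage. The two forming bonds have made 32% of their change in bond order on average at the transition state. The blind forecast that the transition state would be central does not hold: the saddle point is early.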